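Two bonds have to be made and none broken in `C[C:8]#[N+:1][CH2-:3].Clc1cccc([C:5]#[N:4])c1>>C[C:8]1=[N:1][CH2:3][N:4]=[C:5]1c1cccc(Cl)c1`: C8-C5 and C3-N4. The step drawn here, read from left to right, is a 1,3-dipolar cycloaddition of a nitrile ylide to a cyano group. The ylide is a chain of three reacting atoms, C8, N1 and C3, with a methyl group on C8. Its N1 is triple-bonded to C8 and singly bonded to C3; N1 carries a formal positive charge, and C3, a methylene end, carries a formal negative charge. The second molecule has its cyano group, C5 and N4, on a benzene ring, with a chlorine meta to that group. The new bond C8-C5 joins the methyl-bearing carbon of the ylide to the cyano carbon, and the new bond C3-N4 joins the methylene end to the cyano nitrogen. C5-N4 drops from a triple to a double bond, and the triple bond of the ylide is drawn as a double bond in the product. The product is neutral and contains a five-membered ring of two nitrogen and three carbon atoms, with the chlorinated benzene ring attached at C5. Nothing was optimised in a solvent model: the gas-phase geometries are kept, and the energy in such a model is computed on them as they are; the level is B3LYP-D3(BJ)/def2-SVP throughout, and the kind of energy is electronic; the zero of every barrier is the separated molecules. For this step a barrier of 4.1 kcal/mol in the gas phase stands beside one of 5.3 kcal/mol in a conductor-like polarizable continuum model of acetonitrile, a shift of +1.2 kcal/mol with the change of medium. With 34 steps of this class counted, a median shift of +2.0 kcal/mol is found, and a span of +0.4 kcal/mol to +3.8 kcal/mol for eight of ten; this step is one of the counted; it lies within that span. As for a further step of this class, the barrier in the gas phase plus 2.0 kcal/mol serves as the estimate of the one in the conductor-like model of acetonitrile; the margin that goes with the estimate is 1.8 kcal/mol, the span's greatest distance from the median; what the margin covers is the shift's spread among the counted steps, not a model's error; with 1.8 kcal/mol of margin on 2.0 kcal/mol, eight cases of ten share the sign of the shift, while its size runs from +0.4 kcal/mol to +3.8 kcal/mol: which way is settled, how far is not. On the present step 4.1 kcal/mol plus 2.0 kcal/mol comes out at 6.1 kcal/mol, and the calculation in the conductor-like model of acetonitrile has 5.3 kcal/mol, and that leaves 0.8 kcal/mol, inside the margin; without the 2.0 kcal/mol of the rule the gap is 1.2 kcal/mol.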